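`CC(=O)OC[C:4]1=[CH:8][C@H:1](C)[S:9](=O)(=O)[CH2:3]1>>CC(=O)OC[C:4](/[CH:8]=[CH:1]/C)=[CH2:3].O=[S:9]=O`

`CC(C)(C)[C:4]1=[CH:8][C@H:1](C)[S:9](=O)(=O)[CH2:3]1>>CC(C)(C)[C:4](/[CH:8]=[CH:1]/C)=[CH2:3].O=[S:9]=O`

Each of the two reactions drawn here, read from left to right, is a cheletropic loss of sulfur dioxide from a 3-sulfolene to a diene.

The single change between the two structures is the group on C4: the acetoxymethyl member carries a methylene bonded to the oxygen of an acetate ester, and the tert-butyl member carries a carbon bearing three methyl groups. Everything else in the two drawings is identical. Each molecule is a five-membered ring made of S9, C1, C8, C4 and C3. S9 is a sulfone sulfur with two oxygens on it, C4 and C8 share the ring double bond, C1 is a stereocentre with a methyl group and one hydrogen, and C3 is a ring methylene. In both members C1-S9 and C3-S9 break, and no new bond forms. C1-C8 rises to a double bond, C4-C3 rises to a double bond, and C8-C4 drops to a single bond. C4 keeps its three neighbours. It is bonded directly to C3, an atom that loses its bond to sulfur, and C8 separates it from C1, the other such atom. The products are sulfur dioxide and an open-chain diene running from the methylene end C3 through C4 and C8 to C1, with the methyl group still on C1 and the varied group still on C4.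

The kind of energy and the level stay the same throughout: electronic energy, at B3LYP-D3(BJ)/def2-SVP; two barriers that lie 1.0 kcal/mol or less apart count as too close to call; no structure is optimised anew in the solvent model: the geometries are the gas-phase ones; for either member a barrier is the height above the reactant at its lowest located minimum.

The acetoxymethyl member's barrier stands at 16.2 kcal/mol and the tert-butyl member's at 20.5 kcal/mol in the gas phase; between the two lies a gap of 4.3 kcal/mol, the acetoxymethyl member being the lower.

In a conductor-like polarizable continuum model of toluene the barrier is 17.6 kcal/mol for the acetoxymethyl member and 21.0 kcal/mol for the tert-butyl member: the two lie 3.4 kcal/mol apart, and the acetoxymethyl member has the lower barrier.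

From the gas phase to the conductor-like model of toluene the acetoxymethyl member's barrier moves by +1.4 kcal/mol and the tert-butyl member's by +0.5 kcal/mol; taken as the tert-butyl member's barrier less the acetoxymethyl member's, the gap is +4.3 kcal/mol in the gas phase and +3.4 kcal/mol in the conductor-like model of toluene, a move of 0.9 kcal/mol.

Over 397 counted pairs, made of 293 reactions of this class, the same change of medium moves a barrier by 0.6 kcal/mol in the median and a pair's gap by 0.4 kcal/mol, sizes without sign; eight of ten gaps move by 0.8 kcal/mol or less; the order that is called in the gas phase, in 225 pairs, stands in the conductor-like model of toluene in 197, is turned round in none and is too close to call in 28; this pair is one of those counted.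

If a further pair of this class is in question, carry the gap over from the gas phase to the conductor-like model of toluene unchanged and allow 0.8 kcal/mol, which covers eight cases of ten; the barriers themselves move somewhat further: 0.6 kcal/mol in the median against 0.4 kcal/mol, less than twice as far; these numbers leave aside how near the continuum model comes to the truth.

This pair's gap moves by 0.9 kcal/mol, beyond the allowance of 0.8 kcal/mol; the order of the two holds, with the acetoxymethyl member the lower in the gas phase as in the conductor-like model of toluene.

How often such an estimate holds was counted on some computed cases of the class; for further cases it may hold less often.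

Outside that comparison, on the same geometries, the more reliable ωB97M-V/def2-TZVP gives gas-phase barriers of 30.7 kcal/mol for the acetoxymethyl member and 34.4 kcal/mol for the tert-butyl member.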